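`C[C@H:9]1[C:7](=O)[CH:6]=[C:1]1c1ccc(Cl)cc1`

C7-C9 is the bond that has to break in `C[C@H:9]1[C:7](=O)[CH:6]=[C:1]1c1ccc(Cl)cc1>>C/[CH:9]=[C:1](/c1ccc(Cl)cc1)[CH:6]=[C:7]=O`, and the drawing marks no bond as forming. As drawn, C7-C6 rises to a double bond, C1-C9 rises to a double bond, and C6-C1 drops to a single bond. The reactant `C[C@H:9]1[C:7](=O)[CH:6]=[C:1]1c1ccc(Cl)cc1` holds a four-membered ring. Its atoms are C1, C6, C7 and C9: C7 carries the carbonyl oxygen, C1 the chlorophenyl group, C9 the methyl group and one hydrogen, and C6 one hydrogen. C9 is a stereocentre on the left side of the arrow. In `C/[CH:9]=[C:1](\[CH:6]=[C:7]=O)c1ccc(Cl)cc1` the ring is open: the atoms run as a chain from C9 through C1 and C6 to C7, and C7 stands double-bonded to C6 and to its oxygen. C9 now has its methyl group, one hydrogen and a double bond to C1.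

As drawn, from left to right, this step is an electrocyclic ring opening of a cyclobutenone to a vinylketene.

The drawing gives the two ends of the step and stops there. For the path between them the calculation is the only witness, and a sceptic questions it one atom pair at a time. The level is B3LYP-D3(BJ)/def2-SVP in the gas phase and the energies are given in electronic energy, unless something else is named; a barrier is counted from the minimum at the reactant end of the path. Bond orders are Wiberg bond orders in the IAO basis. Along the path the bonds change in one stage.

The bond to watch is C7-C9. Take a point on the climb: how long is C7-C9 there, what is its bond order, and how much energy has been paid? The point at 23% of the stretch of the path in which the bonds change has an electronic energy at B3LYP-D3(BJ)/def2-SVP in the gas phase of 19.5 kcal/mol above the minimum at the reactant end of the path, with 1.83 Å for C7-C9 (bond order 0.72).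

Which point marks the middle of the change in C7-C9? C7-C9 is half changed at 47% of the stretch of the path in which the bonds change.

Where does the transition state lie? The transition state comes at 53% of that stretch. How high does that saddle point stand? The climb comes out as a 28.4 kcal/mol barrier at B3LYP-D3(BJ)/def2-SVP in the gas phase, in electronic energy, above the minimum at the reactant end of the path. Beside it stands a 31.3 kcal/mol barrier at ωB97M-V/def2-TZVP//B3LYP-D3(BJ)/def2-SVP in the gas phase, in electronic energy, above the minimum at the reactant end of the path. Is that saddle point nearer one end of the bond change than the other? Judged by how far the bond change has come at the transition state, 58% (under 40% early, over 60% late), the transition state is central; the per cent of the stretch says where it lies on the way, which is another measure.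

C7-C6, C1-C9 and C6-C1 belong to the same step as C7-C9. Further along, how long is C7-C9, how much bond order does it keep, and what energy does that point carry? The point at 96% of the stretch of the path in which the bonds change has an electronic energy at B3LYP-D3(BJ)/def2-SVP in the gas phase of 17.3 kcal/mol above the minimum at the reactant end of the path, with 2.50 Å for C7-C9 (bond order 0.10). The point at 96% of that stretch is not the path's end: its energy stands 16.3 kcal/mol above the minimum at the product end of the path. The calculation gives a 1.0 kcal/mol reaction energy at B3LYP-D3(BJ)/def2-SVP in the gas phase, in electronic energy, between the minima at the two ends of the path.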